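Before any calculation, the forecaster could see only the drawn structures, the bonds that change, and the method and medium asked for. No energy, no length and no bond order of the saddle point was at hand. The reaction as drawn is `[O:9]=[CH2:2].C=[CH:7][C:8](C)=[CH2:3]>>C=[C:7]=[C:8](C)[CH2:3][CH2:2][OH:9]`. As for the names used below, partner A is `C=[CH:7][C:8](=[CH2:3])C`, which bears C3, H7, C7 and C8, and partner B is `[CH2:2]=[O:9]`, which bears C2 and O9. Two bonds form and one bond breaks. C2-C3 forms between the carbonyl carbon and the terminal methylene end. O9-H7 forms on the carbonyl oxygen. C7-H7 breaks at a vinylic carbon. In the drawn structures C3-C8 drops to a single bond, C8-C7 rises to a double bond, and C2-O9 drops to a single bond. The product `C=[C:7]=[C:8](C)[CH2:3][CH2:2][OH:9]` therefore carries two cumulated double bonds and a hydroxyl group. The reacting atoms C2, C3, C8, C7, H7 and O9 close a ring of six atoms at the transition state.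

The forecaster reasoned that a vinylic bond to hydrogen would be harder to break than an allylic one. It reasoned that the diene would have to twist out of conjugation to bring this hydrogen into the ring. The forecaster argued that the cumulated product should be worth less than the conjugated diene that is given up, so that the driving force would be weak. The methyl group on C8 was expected to help somewhat but not to make up for the cost of the vinylic bond. The forecaster judged that the small carbonyl partner would keep the climb from being prohibitive. From all this a barrier above that of an ordinary step of this type was expected. The forecaster pictured a late transition state, and it expected the carbon-carbon bond to be made to a great extent by then. The hydrogen was expected to have left C7 by a clear stretch and to stand close to O9.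

The geometry of the saddle point comes first. The migrating hydrogen starts with C7-H7 measuring 1.09 Å at the reactant end of the path, and the optimised saddle point has C7-H7 measuring 1.25 Å at the transition state. On that stretch, the forecast of 1.38 Å for C7-H7 came out 0.13 Å too long, which counts as a hit. On the receiving side the same structure shows O9-H7 measuring 1.38 Å, to be set against O9-H7 measuring 0.97 Å at the product end of the path. The blind forecast of 1.22 Å for O9-H7 at the transition state came out 0.16 Å too short. The carbon-carbon contact is found as C2-C3 measuring 1.82 Å, against C2-C3 measuring 1.54 Å at the product end of the path.

How far has each bond come in electronic terms? A convention is needed here: the charges are IAO charges and the bond orders are of Wiberg's kind, in the IAO basis, at B3LYP-D3(BJ)/def2-SVP. Among the three bonds, C2-C3 has made 63% of its change in bond order at the transition state. For the hydrogen, C7-H7 has made 40% of its change in bond order, and O9-H7 has made 37% of its change in bond order. The analysis adds that on average the three forming and breaking bonds stand at 46% of their change in bond order. Regarding the place of the saddle point on the path, the blind forecast that the transition state would be late does not hold: the saddle point is central. The calculation also finds that the path runs in one stage.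

Charge moves between the molecules as well: partner A has given up 0.26 e of charge at the transition state. The oxygen goes from O9 with a charge of -0.35 e at the reactant end of the path to O9 with a charge of -0.49 e at the transition state.

The energies remain, and their convention is this: barriers are counted from the complex of the two partners; unless something else is named they are given in electronic energy, in the gas phase, at M06-2X/def2-TZVP//B3LYP-D3(BJ)/def2-SVP. Between the two ends the calculation gives a -6.1 kcal/mol reaction energy in electronic energy between the minima at the two ends of the path at M06-2X/def2-TZVP//B3LYP-D3(BJ)/def2-SVP in the gas phase. The cost of reaching the saddle point can be split by partner, and the 36.8 kcal/mol of electronic energy to distort partner A, the 19.0 kcal/mol of electronic energy to distort partner B and the electronic interaction energy of -26.2 kcal/mol between them add up to the barrier of 29.6 kcal/mol in electronic energy above the separated molecules at B3LYP-D3(BJ)/def2-SVP in the gas phase. A second functional on the same geometries yields a barrier in electronic energy above the complex of the two partners at ωB97M-V/def2-TZVP//B3LYP-D3(BJ)/def2-SVP in the gas phase that comes to 38.2 kcal/mol. The climb at the reference method is a barrier in electronic energy above the complex of the two partners at M06-2X/def2-TZVP//B3LYP-D3(BJ)/def2-SVP in the gas phase that comes to 38.3 kcal/mol. Against this number, the blind forecast of 38.0 kcal/mol for the barrier in electronic energy above the complex of the two partners at M06-2X/def2-TZVP//B3LYP-D3(BJ)/def2-SVP in the gas phase came out 0.3 kcal/mol too low, which counts as a hit.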